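When `[O-:9][N+:8]#[C:5]c1cccc(F)c1` meets `[CH2:2]=[C:4](C)C`, which end of the double bond ends up on oxygen?

Let us begin with the bonds, one at a time. In `[O-:9][N+:8]#[C:5]c1cccc(F)c1` the chain runs C5, N8, O9, and the fluorophenyl ring sits on C5. In `[CH2:2]=[C:4](C)C` the double bond C2-C4 joins a methylene end, C2, to C4, which carries two methyl groups. Two new bonds have to form, one from C5 and one from O9, and each must end on a carbon of that double bond. C2-C4 drops to a single bond, and C5-N8 goes from the triple bond drawn to a double bond.

There are two ways to pair these atoms. On the substituted carbon at oxygen path, C5-C2 forms and O9-C4 forms: `Fc1cccc([C:5]#[N+:8][O-:9])c1.C[C:4](C)=[CH2:2]>>C[C:4]1(C)[O:9][N:8]=[C:5](c2cccc(F)c2)[CH2:2]1`. On the substituted carbon at carbon path, C5-C4 forms and O9-C2 forms: `Fc1cccc([C:5]#[N+:8][O-:9])c1.C[C:4](C)=[CH2:2]>>C[C:4]1(C)[C:5](c2cccc(F)c2)=[N:8][O:9][CH2:2]1`. Each product has a five-membered ring holding C2, C4, C5, N8 and O9. The two rings differ in their neighbours: in one, O9 is bonded to the carbon with the two methyl groups, and in the other, O9 is bonded to the methylene carbon and C5 is bonded to the carbon with the methyl groups.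

That leaves three questions for us. How far have the new bonds come at each transition state? How high is each barrier? And what sets the two transition states apart?

To speak of how far a bond has come, we need a measure: bond orders are Wiberg bond orders in the IAO basis and charges are IAO charges, at B3LYP-D3(BJ)/def2-SVP. At each transition state the reacting atoms form a ring of five atoms. For C5 joining C2 and O9 joining C4, on average the two forming bonds stand at 24% of their change in bond order at the transition state of the substituted carbon at oxygen path. For C5 joining C4 and O9 joining C2, on average the two forming bonds stand at 30% of their change in bond order at the transition state of the substituted carbon at carbon path. In the calculation, the transition state is early in both paths.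

Now for the heights of the barriers. The level is ωB97M-V/def2-TZVP//B3LYP-D3(BJ)/def2-SVP in the gas phase and the energies are given in electronic energy, unless something else is named; a barrier is counted from the separated molecules. Setting the two paths side by side, going from the substituted carbon at carbon path to the substituted carbon at oxygen path lowers the barrier in electronic energy above the separated molecules at ωB97M-V/def2-TZVP//B3LYP-D3(BJ)/def2-SVP in the gas phase by 4.6 kcal/mol, from 17.4 kcal/mol to 12.8 kcal/mol. For the verdict on the two, the substituted carbon at oxygen path is favoured over the substituted carbon at carbon path, of the paths computed.

What, then, sets the two transition states apart? Take the balance between the two forming bonds to begin with: the synchronicity at the transition state of the substituted carbon at oxygen path, 0.80, is smaller than that at the transition state of the substituted carbon at carbon path, 0.97. Next, look at the two ends of the chain that adds to the double bond. The charge on O9 at the transition state of the substituted carbon at oxygen path, -0.33 e, is more negative than that at the transition state of the substituted carbon at carbon path, -0.30 e, and the charge on C5 at the transition state of the substituted carbon at carbon path, 0.00 e, is more negative than that at the transition state of the substituted carbon at oxygen path, 0.03 e.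

Then turn to the two carbons of the double bond. One transition state has C2 with a charge of -0.33 e at the transition state of the substituted carbon at oxygen path beside C4 with a charge of 0.08 e. The other has C2 with a charge of -0.25 e at the transition state of the substituted carbon at carbon path beside C4 with a charge of 0.01 e.

And what of the two products, which are different molecules? The reaction energy in electronic energy between the separate, relaxed molecules of the two sides at ωB97M-V/def2-TZVP//B3LYP-D3(BJ)/def2-SVP in the gas phase on the substituted carbon at oxygen path, -53.1 kcal/mol, is lower than that on the substituted carbon at carbon path, -46.3 kcal/mol.

One last look at the barriers: the barrier in electronic energy above the separated molecules at B3LYP-D3(BJ)/def2-SVP in the gas phase on the substituted carbon at oxygen path, 7.9 kcal/mol, is lower than that on the substituted carbon at carbon path, 13.4 kcal/mol.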